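Good morning, everyone. Start with me at the reactant end of the path, where every bond stands as drawn in `CS[C@@H]1[C@@H:4]2[CH:9]=[N:7][C@@:8](C)([N:1]=[N:2]2)[C@H]1C`. What do you see? A bicycle with two bridgehead carbons, C8 and C4. Three bridges of two atoms each join them. One bridge is N7 and C9, held by a double bond, with N7 on C8 and C9 on C4. The second is N1 and N2, also held by a double bond, with N1 on C8 and N2 on C4. The third is a pair of saturated carbons: the one next to C8 bears a methyl group, and the one next to C4 bears the methylthio group. C8 carries a methyl group of its own, and C4 carries a hydrogen. Each ring of this bicycle has six atoms.

Now write out the whole change: `CS[C@H]1[C@H](C)[C@@:8]2(C)[N:7]=[CH:9][C@@H:4]1[N:2]=[N:1]2>>CS[C@H]1[C@H](C)[C:8](C)=[N:7][CH:9]=[CH:4]1.[N:2]#[N:1]`. Which bonds have to go? C8-N1 and N2-C4 break. The two nitrogen atoms of that bridge leave as `[N:2]#[N:1]`, and N1-N2 rises to a triple bond. What stays behind is `CS[C@@H]1[CH:4]=[CH:9][N:7]=[C:8](C)[C@H]1C`, a single ring of six atoms. Look at how its bonds are redrawn. C8-N7 rises to a double bond. C4-C9 rises to a double bond. C9-N7 drops to a single bond.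

That leaves you with three questions. Where along the path does the transition state lie? How high is it? And do C8-N1 and N2-C4 change together or one after the other?

You need two conventions to follow the answers. By bond order is meant the Wiberg bond order in the IAO basis. Barriers are counted from the minimum at the reactant end of the path; unless something else is named they are given in electronic energy, in the gas phase, at B3LYP-D3(BJ)/def2-SVP.

So let us walk the path. Where is the summit? The transition state comes at 25% of the stretch of the path in which the bonds change. Keep your eye on C8-N1 and N2-C4 here: at 25% of the stretch of the path in which the bonds change the electronic energy at B3LYP-D3(BJ)/def2-SVP in the gas phase is 5.9 kcal/mol above the minimum at the reactant end of the path, with C8-N1 at 1.78 Å (bond order 0.59), N2-C4 at 1.84 Å (0.57). How does the calculation place this summit on the scale of the whole change? Judged by how far the bond changes have come, the transition state is early.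

And its height? The climb comes out as a barrier of 5.9 kcal/mol in electronic energy above the minimum at the reactant end of the path at B3LYP-D3(BJ)/def2-SVP in the gas phase. Beside it stands a barrier of 9.3 kcal/mol in electronic energy above the minimum at the reactant end of the path at ωB97M-V/def2-TZVP//B3LYP-D3(BJ)/def2-SVP in the gas phase.

Now the third question. Which of the two breaking bonds has come further at the transition state? N2-C4 and C8-N1 are about equally far along at the transition state. Take each bond on its own along the path. For the bond at C8, C8-N1 reaches half of its change at 34% of the stretch of the path in which the bonds change. For the bond at C4, N2-C4 reaches half of its change at 32% of that stretch. How many stages does the path have, then? Along the path the bonds change in one stage.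

Walk on now to the product end, and look one more time at the same two bonds and at the energy. At 96% of the stretch of the path in which the bonds change the electronic energy at B3LYP-D3(BJ)/def2-SVP in the gas phase is 22.2 kcal/mol below the minimum at the reactant end of the path, with C8-N1 at 2.45 Å (bond order 0.05), N2-C4 at 2.51 Å (0.05).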